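Notes to self, starting from the drawing: `CC(=O)OC[CH:3]=[C:6](C)C.C[C:2](=[O:4])[O:10][OH:7]>>CC(=O)OC[C@H:3]1[C:6](C)(C)[O:7]1.C[C:2]([OH:4])=[O:10]`.

C6 carries two methyl groups. C3 carries one hydrogen and a methylene group whose oxygen belongs to the ester group. In the second molecule, C2 carries a methyl group, doubly bonded O4 and singly bonded O10. O10 is joined to O7, and O7 holds H7. In the product, C3, C6 and O7 make a three-membered ring. So C3-O7 and C6-O7 form, O7-O10 and O7-H7 break, and H7-O4 forms. C3-C6 drops to a single bond, C2-O4 drops to a single bond, and O10-C2 rises to a double bond.

The step drawn here, read from left to right, is an epoxidation of an alkene by a peracid (the Prilezhaev reaction).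

The saddle point and the minima on both sides were optimised at B3LYP-D3(BJ)/def2-SVP, and every other level here is a single point on those geometries. What does going to each of those levels do to the barrier of this one saddle point? How high is the barrier at each level? And what does the energy of the whole step come to?

Convention for these notes: the level is B3LYP-D3(BJ)/def2-SVP in the gas phase, the energies are given in electronic energy and a barrier is counted from the separated molecules, unless something else is named.

Shifts, one level at a time. With the basis set kept and the functional swapped, in electronic energy in the gas phase, the change from B3LYP-D3(BJ)/def2-SVP to PBE0-D3(BJ)/def2-SVP//B3LYP-D3(BJ)/def2-SVP raises the barrier, counted from the separated molecules, by 4.1 kcal/mol. With functional and basis set both swapped, in electronic energy in the gas phase, the change from B3LYP-D3(BJ)/def2-SVP to ωB97M-V/def2-TZVP//B3LYP-D3(BJ)/def2-SVP raises the barrier, counted from the separated molecules, by 12.5 kcal/mol.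

Now the barriers themselves, in the same order, with the geometry's own level at the head. The calculation gives a 7.6 kcal/mol barrier at B3LYP-D3(BJ)/def2-SVP in the gas phase, in electronic energy, above the separated molecules. The first single point yields an 11.7 kcal/mol barrier at PBE0-D3(BJ)/def2-SVP//B3LYP-D3(BJ)/def2-SVP in the gas phase, in electronic energy, above the separated molecules. The second single point yields a 20.1 kcal/mol barrier at ωB97M-V/def2-TZVP//B3LYP-D3(BJ)/def2-SVP in the gas phase, in electronic energy, above the separated molecules.

Last, the two ends of the step: the two reactants on one side, the ring product and acetic acid on the other. The computed balance is a -50.1 kcal/mol reaction energy at B3LYP-D3(BJ)/def2-SVP in the gas phase, in electronic energy, between the separate, relaxed molecules of the two sides. The first single point has a -55.1 kcal/mol reaction energy at PBE0-D3(BJ)/def2-SVP//B3LYP-D3(BJ)/def2-SVP in the gas phase, in electronic energy, between the separate, relaxed molecules of the two sides. The second single point has a -51.7 kcal/mol reaction energy at ωB97M-V/def2-TZVP//B3LYP-D3(BJ)/def2-SVP in the gas phase, in electronic energy, between the separate, relaxed molecules of the two sides.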